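Student: How close does a forecast from the bare structures come to the calculation for this step?

Tutor: Let us go through it item by item, and begin with the forecaster's view. The forecaster could see the structures, the bonds that change, the level and the medium, but it could see no number of the calculation. The structures are `CS(=O)(=O)[N:9]=[N+:2]=[N-:3].C[Se][CH:4]=[CH2:8]>>C[Se][C@@H:4]1[N:3]=[N:2][N:9](S(C)(=O)=O)[CH2:8]1`. The step drawn here, read from left to right, is a 1,3-dipolar cycloaddition of an azide to an alkene. Partner A is `CS(=O)(=O)[N:9]=[N+:2]=[N-:3]`, which bears N2, N3 and N9, and partner B is `[CH2:8]=[CH:4][Se]C`, which bears C4 and C8.

Read the drawing atom by atom. N9 carries the sulfonyl group, N3 is the terminal nitrogen, and N2 lies between them. C4 carries the selenium, and C8 is the methylene end. Two bonds form, N9-C8 and N3-C4, and N9, N2, N3, C4 and C8 close into a ring of five atoms. N9-N2 and C8-C4 each drop to a single bond.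

The forecaster reasoned that the sulfonyl group would pull electron density out of the azide and leave N3 the most electrophilic end. It reasoned that the methylselanyl group would donate into the double bond and give C8 the nucleophilic character. The forecaster reasoned that selenium would polarize the double bond only moderately. The forecaster expected this pairing of dipole and alkene to lower the barrier. The forecaster expected N3-C4 to be the more advanced of the two forming bonds and N9-C8 to stay the longer one. The forecaster pictured a central transition state in which the azide would have begun to bend.

With those expectations on the table, turn to the calculation. It locates a saddle point with a single imaginary frequency of 400i cm-1, and along the path the bonds change in one stage.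

Take the new bond from N9 to the methylene end. The optimised structure has N9-C8 measuring 2.11 Å at the transition state. The forecast of 2.35 Å for N9-C8 proved 0.24 Å too long.

The other new bond joins N3 to the carbon that carries selenium. The same structure has N3-C4 measuring 2.18 Å. The forecast of 2.12 Å for N3-C4 proved 0.06 Å too short, which counts as a hit.

Side by side, N3-C4 at the transition state, 2.18 Å, is longer than N9-C8, 2.11 Å. The forecast that N9-C8 would stay the longer one does not hold. The closed ring has N9-C8 measuring 1.47 Å at the product end of the path and N3-C4 measuring 1.48 Å.

Now the height of the climb. Unless the sentence names something else, read every energy as electronic energy at PBE0-D3(BJ)/def2-TZVP on geometries from B3LYP-D3(BJ)/def2-SVP in the gas phase and every barrier as measured from the complex of the two partners. One set of structures, the saddle point and the minima on both sides as optimised at B3LYP-D3(BJ)/def2-SVP, gives a barrier in electronic energy above the complex of the two partners in the gas phase of 21.4 kcal/mol at B3LYP-D3(BJ)/def2-SVP, 18.8 kcal/mol at B3LYP-D3(BJ)/6-31G(d), 23.1 kcal/mol at B3LYP-D3(BJ)/def2-TZVP, 25.2 kcal/mol at ωB97X-D/def2-SVP and 22.5 kcal/mol at PBE0-D3(BJ)/def2-TZVP. The blind forecast of 14.0 kcal/mol for the barrier in electronic energy above the complex of the two partners at PBE0-D3(BJ)/def2-TZVP//B3LYP-D3(BJ)/def2-SVP in the gas phase proved 8.5 kcal/mol too low. The step as a whole comes to a reaction energy of -24.4 kcal/mol at PBE0-D3(BJ)/def2-TZVP//B3LYP-D3(BJ)/def2-SVP in the gas phase, in electronic energy, between the minima at the two ends of the path.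

What remains is the look of the saddle point, and for that we need bond orders. The charges are IAO charges and the bond orders are of Wiberg's kind, in the IAO basis, at B3LYP-D3(BJ)/def2-SVP. The two new links show an N9-C8 bond order of 0.35 at the transition state and an N3-C4 bond order of 0.34. Inside the two partners the structure has an N9-N2 bond order of 1.31, a C8-C4 bond order of 1.52 and an N2-N3 bond order of 2.14. N9-C8 and N3-C4 are about equally far along at the transition state. On the way from the complex to the ring, the two forming bonds have made 35% of their change in bond order on average at the transition state. The blind forecast that the transition state would be central does not hold: the transition state is early.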